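Let us start with what we can read off the board. Here is the sulfine, `[CH2:6]=[S+:4][O-:1]`, and here are its two partners, `C[C:8](C)=[CH:7]C(F)(F)F` and `C[C:8](C)=[CH:7]c1cccnc1`. Each partner is an alkene with two methyl groups on C8 and one hydrogen on C7. The group we vary stands on C7 itself: a trifluoromethyl group in one member, a 3-pyridyl ring in the other. C7 is a reacting atom, and O1 bonds to it. Two bonds form, C6-C8 and O1-C7, and a ring of five atoms closes through S4.

From these structures the forecaster reasoned that C6 would bond to C8 ahead of O1 bonding to C7. It reasoned that this would leave partial positive or radical character on C7. The forecaster thought that a 3-pyridyl ring would conjugate with C7 and delocalize that character. The forecaster argued that a trifluoromethyl group would withdraw only inductively and would delocalize nothing. It also expected the trifluoromethyl group to push electron density away from C7. The forecaster expected the lower barrier for the 3-pyridyl member and guessed a size for the gap.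

Energies are given in electronic energy at ωB97M-V/def2-TZVP//B3LYP-D3(BJ)/def2-SVP in the gas phase, unless something else is named, and a barrier is counted from the separated molecules. For the two barriers, the blind forecast that the 3-pyridyl member would have the lower barrier holds: the barrier in electronic energy above the separated molecules at ωB97M-V/def2-TZVP//B3LYP-D3(BJ)/def2-SVP in the gas phase for the trifluoromethyl member, 24.6 kcal/mol, is higher than that for the 3-pyridyl member, 22.5 kcal/mol. The blind forecast of 3.0 kcal/mol for the gap by which the 3-pyridyl member would lie below the other, both barriers taken in electronic energy above the separated molecules at ωB97M-V/def2-TZVP//B3LYP-D3(BJ)/def2-SVP in the gas phase, came out 0.9 kcal/mol too large, which counts as a hit. Going from the trifluoromethyl member to the 3-pyridyl member, the barrier in electronic energy above the separated molecules at ωB97M-V/def2-TZVP//B3LYP-D3(BJ)/def2-SVP in the gas phase of the 3-pyridyl member lies 2.1 kcal/mol below that of the trifluoromethyl member.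

Now we put the two transition states side by side and take the bonds one at a time. The varied group stands on C7. The bond to look at now is O1-C7. Here O1-C7 at the transition state of the trifluoromethyl member, 2.18 Å, is shorter than that bond at the transition state of the 3-pyridyl member, 2.44 Å. C8 sits next to C7, and the bond it makes is C6-C8. C6-C8 at the transition state of the trifluoromethyl member, 2.20 Å, is longer than that bond at the transition state of the 3-pyridyl member, 2.12 Å.

We turn from lengths to the bonds themselves: the bond orders are of Wiberg's kind, in the IAO basis, at B3LYP-D3(BJ)/def2-SVP. How far have the two forming bonds come? The mean share of their change in bond order that the two forming bonds have made at the transition state of the trifluoromethyl member, 35%, and that at the transition state of the 3-pyridyl member, 33%, are about the same. How evenly do they share the work? The synchronicity at the transition state of the 3-pyridyl member, 0.65, is smaller than that at the transition state of the trifluoromethyl member, 0.89. At the transition state of the 3-pyridyl member, O1-C7 is less advanced than C6-C8. Along the path, the transition state is early in both members.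

Where does the step end? The reaction energy in electronic energy between the separate, relaxed molecules of the two sides at ωB97M-V/def2-TZVP//B3LYP-D3(BJ)/def2-SVP in the gas phase for the trifluoromethyl member, -33.4 kcal/mol, is higher than that for the 3-pyridyl member, -35.9 kcal/mol. Another pair of barriers belongs on the board: the barrier in electronic energy above the separated molecules at B3LYP-D3(BJ)/def2-SVP in the gas phase for the trifluoromethyl member, 12.3 kcal/mol, is higher than that for the 3-pyridyl member, 10.5 kcal/mol.

Does the O1-C7 distance at the transition state go along with the barrier here? In this pair the lower barrier in electronic energy above the separated molecules at ωB97M-V/def2-TZVP//B3LYP-D3(BJ)/def2-SVP in the gas phase goes with the longer O1-C7 distance at the transition state.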